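`Fc1ccccc1[C@:4]12O[C@H:6]([CH:9]=[CH:8]1)[C:5](C(F)(F)F)=[C:7]2C(F)(F)F>>Fc1ccccc1-[c:4]1o[cH:6][cH:9][cH:8]1.FC(F)(F)[C:5]#[C:7]C(F)(F)F`

`FC(F)(F)[C:5]1=[C:7](C(F)(F)F)[C@@H:4]2O[C@H:6]1[CH:9]=[CH:8]2>>FC(F)(F)[C:5]#[C:7]C(F)(F)F.o1[cH:4][cH:8][cH:9][cH:6]1`

Each of the two reactions drawn here, read from left to right, is a retro-Diels-Alder loss of an alkyne from a 7-oxanorbornadiene to a furan.

The single change between the two structures sits on C4: the 2-fluorophenyl member carries a 2-fluorophenyl group there, and the hydrogen member carries a hydrogen. Everything else in the two reactants is the same. Each reactant is a six-membered carbon ring with an oxygen atom bridging two opposite ring carbons, and that ring holds two carbon-carbon double bonds. The bridged carbons are C4 and C6. C4 is also joined to C7 and C8, and C6 to C5 and C9. C5 and C7 share one double bond, each bearing a trifluoromethyl group; C8 and C9 share the other, each bearing a hydrogen.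

In both members two bonds break, C4-C7 and C6-C5, and no new bond forms between atoms that were apart. C5-C7 rises to a triple bond. C4-C8 and C9-C6 gain double-bond character, and C8-C9 drops to a single bond. The changed group therefore sits directly on a reacting atom, at one end of the breaking C4-C7 bond. Its fluorine is further off, on the phenyl carbon next to the one attached to C4.

The oxygen keeps its bonds to C4 and C6 and ends up in the furan ring. The 2-fluorophenyl member gives a furan with that group on C4, the hydrogen member gives plain furan, and both give the same alkyne, with a trifluoromethyl group at each end.

The two barriers have the same kind of zero: the reactant at its lowest located minimum; at 1.0 kcal/mol or less a gap counts as too close to call; every barrier below is an electronic energy at B3LYP-D3(BJ)/def2-SVP; the geometries come from the gas phase for both media.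

The 2-fluorophenyl member's barrier stands at 28.1 kcal/mol and the hydrogen member's at 32.3 kcal/mol in the gas phase: the 2-fluorophenyl member has the lower barrier, by 4.2 kcal/mol.

In a conductor-like polarizable continuum model of toluene the barrier is 28.2 kcal/mol for the 2-fluorophenyl member and 32.6 kcal/mol for the hydrogen member; the gap is 4.4 kcal/mol, and the lower barrier is the 2-fluorophenyl member's.

The barriers move by +0.1 kcal/mol for the 2-fluorophenyl member and by +0.3 kcal/mol for the hydrogen member between the gas phase and the conductor-like model of toluene; with its sign, as the hydrogen member's barrier less the 2-fluorophenyl member's, the gap reads +4.2 kcal/mol and then +4.4 kcal/mol: a move of 0.2 kcal/mol.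

For the 202 pairs counted in this class, which 157 reactions make up, the median size of a barrier's move is 0.1 kcal/mol, that of a gap's move 0.1 kcal/mol; 0.2 kcal/mol or less is the move of eight gaps in ten; the order that is called in the gas phase, in 95 pairs, stands in the conductor-like model of toluene in 93, is turned round in none and is too close to call in 2; this pair is one of those counted.

Turning to a further pair of the class, the gap in the gas phase carries over to the conductor-like model of toluene as it is, within 0.2 kcal/mol in eight cases of ten; the barriers themselves move no further in this class: 0.1 kcal/mol in the median against 0.1 kcal/mol; how true the continuum model is lies outside these numbers.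

Worked on this pair: a move of 0.2 kcal/mol, within the allowance of 0.2 kcal/mol; the pair's order holds: the 2-fluorophenyl member has the lower barrier in the gas phase and in the conductor-like model of toluene.

How often such an estimate holds was counted on some computed cases of the class; for further cases it may hold less often.

Outside that comparison, on the same geometries, the more reliable ωB97M-V/def2-TZVP gives gas-phase barriers of 35.2 kcal/mol for the 2-fluorophenyl member and 37.9 kcal/mol for the hydrogen member.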